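`N#C[C:2]1=[CH:9]C[CH:6]=[CH:4]1.COC[C:8](C)=[S:1]`

What happens to this reaction when the methoxymethyl group on C8 is swapped for a cyclopropyl group?

Two bonds have to be made in `N#C[C:2]1=[CH:9]C[CH:6]=[CH:4]1.COC[C:8](C)=[S:1]>>COC[C@@:8]1(C)[C@@H:6]2C[C@@H:9]([C:2](C#N)=[CH:4]2)[S:1]1`, C6-C8 and C9-S1. No bond breaks outright as drawn, but C8-S1 drops to a single bond, C2-C9 drops to a single bond, C6-C4 drops to a single bond, and C4-C2 rises to a double bond. Read the diene as `N#C[C:2]1=[CH:9]C[CH:6]=[CH:4]1`: a ring of five carbons with a cyano group on C2, and its two ends, C6 and C9, take up the new bonds. The partner brings the carbon-sulfur double bond C8-S1, and C8 carries a methyl group in both members. The methoxymethyl member uses `COC[C:8](C)=[S:1]`, the cyclopropyl member `C[C:8](=[S:1])C1CC1`. The diene is the same in both. The group that varies stands directly on C8, an atom of the new bond C6-C8, and C8 is also bonded to S1, the atom of the other new bond.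

There are three things to ask. How high is the barrier in each member? How far has C6-C8 come at the transition state, with the changed group on C8, and how far has C9-S1 come? Where does each reaction end?

For the energies, here the level is ωB97M-V/def2-TZVP//B3LYP-D3(BJ)/def2-SVP in the gas phase, energies are told in electronic energy and a barrier is measured from the separated molecules, save where something else is named. Now the barrier: going from the methoxymethyl member to the cyclopropyl member raises the barrier in electronic energy above the separated molecules at ωB97M-V/def2-TZVP//B3LYP-D3(BJ)/def2-SVP in the gas phase by 4.4 kcal/mol, from 7.0 kcal/mol to 11.4 kcal/mol.

Look at each transition state in turn. The methoxymethyl member passes through an endo transition state, with the reacting atoms in a ring of six atoms. For the cyclopropyl member, the calculation gives an endo transition state with a ring of six atoms.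

Bond orders tell how far a bond has come, and the bond orders are of Wiberg's kind, in the IAO basis, at B3LYP-D3(BJ)/def2-SVP. Start with C6-C8, at the changed atom, then C9-S1. Side by side, the two members are about the same in the mean share of their change in bond order that the two forming bonds have made, the share of its change in bond order that C6-C8 has made, the share of its change in bond order that C9-S1 has made and the synchronicity, all at the transition state. Inside the methoxymethyl member, the two new bonds can be set against each other: at the transition state of the methoxymethyl member, C9-S1 and C6-C8 are about equally far along. For the position of the transition state on the path, the transition state is early in both members.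

Where do the two reactions end? The reaction energy in electronic energy between the separate, relaxed molecules of the two sides at ωB97M-V/def2-TZVP//B3LYP-D3(BJ)/def2-SVP in the gas phase for the cyclopropyl member, -25.7 kcal/mol, is higher than that for the methoxymethyl member, -31.6 kcal/mol.

And the barriers at the level that gave the structures? The barrier in electronic energy above the separated molecules at B3LYP-D3(BJ)/def2-SVP in the gas phase for the methoxymethyl member, 1.1 kcal/mol, is lower than that for the cyclopropyl member, 6.0 kcal/mol.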